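`CC(C)/[CH:9]=[S+:7]/[O-:1].C[C:5]#[C:4]Br>>CC(C)[C@@H:9]1[S:7][O:1][C:5](C)=[C:4]1Br`

`C/[CH:9]=[S+:7]/[O-:1].C[C:5]#[C:4]Br>>C[C@@H:9]1[S:7][O:1][C:5](C)=[C:4]1Br`

Taken from left to right as drawn, the one reaction is a 1,3-dipolar cycloaddition of a sulfine (a thiocarbonyl oxide) to an alkyne and so is the other.

In both reactions the alkyne partner is the same molecule, `C[C:5]#[C:4]Br`, with C4 carrying the bromine and C5 carrying a methyl group. The left-hand side of the isopropyl member pairs it with the sulfine `CC(C)/[CH:9]=[S+:7]/[O-:1]`; the left-hand side of the methyl member pairs it with the sulfine `C/[CH:9]=[S+:7]/[O-:1]`. Each sulfine is an open chain of C9, S7 and O1, with a double bond C9-S7, a formal positive charge on S7 and a formal negative charge on O1. The right-hand side of each reaction is one neutral molecule, `CC(C)[C@@H:9]1[S:7][O:1][C:5](C)=[C:4]1Br` for the isopropyl member and `C[C@@H:9]1[S:7][O:1][C:5](C)=[C:4]1Br` for the methyl member: a five-membered ring of C9, S7, O1, C5 and C4. Two bonds form, C9-C4 and O1-C5. C9-S7 drops to a single bond. C4-C5, a triple bond on the left-hand side, is a double bond on the right-hand side. No bond is gone: every atom pair bonded on the left-hand side remains bonded on the right-hand side. The one group that is changed is the substituent on C9: an isopropyl group in the isopropyl member, a methyl group in the methyl member. On each side it stands directly on C9, an atom whose bonds change.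

Lower means further towards the negative; at 1.0 kcal/mol or less apart, two reaction energies are too close to call; the reaction energies compared come from the single level B3LYP-D3(BJ)/def2-SVP, for the gas phase; neither kind of energy has structures of its own: structures and harmonic frequencies are those of B3LYP-D3(BJ)/def2-SVP; one definition serves both members: right-hand side less left-hand side, taken between the separate, relaxed molecules of the two sides; free energy is meant at 298.15 K, with each molecule as an ideal gas at 1 atm; both reactions join two molecules into one; the entropy lost with the free motion of two molecules enters only the free energy, with a plus sign.

For the reaction energy in electronic energy the calculation returns -71.9 kcal/mol for the isopropyl member and -69.8 kcal/mol for the methyl member; the difference comes to 2.1 kcal/mol, and the lower value belongs to the isopropyl member.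

In free energy the isopropyl member shows a reaction energy of -55.1 kcal/mol, the methyl member one of -53.5 kcal/mol; the isopropyl member's reaction energy is the lower of the two, by 1.6 kcal/mol.

On paper, the methyl member's reaction forwards and the isopropyl member's backwards add up to an exchange, whose energy is the methyl member's reaction energy less the isopropyl member's.

The shifts from electronic energy to free energy are +16.8 kcal/mol (the isopropyl member) and +16.3 kcal/mol (the methyl member); the difference between the two changes by 0.5 kcal/mol, from +2.1 kcal/mol to +1.6 kcal/mol.

From 461 reactions of this class 566 pairs were formed and counted: this change of the kind of energy shifts a reaction energy by 17.2 kcal/mol and the difference within a pair by 0.6 kcal/mol, median sizes; in eight pairs out of ten the difference changes by at most 1.0 kcal/mol; a lower member can be named in electronic energy in 435 pairs: in free energy the same member is lower in 403, the other in none, and the call is too close in 32; this pair was itself counted.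

If the pair is a new one of this class, no correction is applied: the difference in electronic energy is taken over in free energy, and eight times out of ten that misses by 1.0 kcal/mol or less; the lower member stays the lower in 403 of 435 pairs that can be ranked; single reaction energies are shifted at least twice as much, 17.2 kcal/mol against 0.6 kcal/mol in the median; what is measured is the change of the kind of energy, not the error of the harmonic treatment.

The rule, applied to this pair, misses by 0.5 kcal/mol, within the 1.0 kcal/mol allowed; and the isopropyl member keeps the lower reaction energy from electronic energy to free energy.

How often such an estimate holds was counted on some computed cases of the class; for further cases it may hold less often.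

A basis as small as def2-SVP describes oxidised sulfur poorly. On the same geometries the more reliable ωB97M-V/def2-TZVP gives electronic reaction energies of -59.8 kcal/mol for the isopropyl member and -58.2 kcal/mol for the methyl member.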